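`C[Si](C)(C)[C@@:5]1(C)[CH2:6][C:3](=O)[O:8]1`

Bonds C6-C5, O8-C3, C6-C3 and C5-O8 are the four you need to keep your eye on in this reaction: `C[Si](C)(C)[C@@:5]1(C)[CH2:6][C:3](=O)[O:8]1>>C[Si](C)(C)[C:5](C)=[O:8].O=[C:3]=[CH2:6]`. The step drawn here, read from left to right, is a [2+2] cycloreversion of a beta-lactone to a ketene and a carbonyl compound.

What are you looking at on the left? A four-membered ring of C5, C6, C3 and O8, with each neighbouring pair joined by a single bond. C3 is the carbonyl carbon of the lactone: besides its ring bonds to C6 and O8, it carries an oxygen outside the ring by a double bond. C6 is a methylene carbon, with two hydrogens beside its two ring neighbours. And C5? It has no hydrogen at all. It carries a methyl group and a trimethylsilyl group, joined through silicon, along with its ring neighbours C6 and O8. Those four different substituents make C5 a stereocentre, and you see it drawn as one enantiomer.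

Which bonds go? Two bonds break, C6-C5 and O8-C3, and they lie opposite each other in the ring, so the ring opens into two molecules. What becomes of the other two ring bonds? C6-C3 rises to a double bond, and C3 now bears two double bonds, one to C6 and one to its oxygen: that is the ketene, with C6 still holding its two hydrogens. C5-O8 rises to a double bond as well, and C5 now bears the methyl group, the trimethylsilyl group and the new carbonyl oxygen, with its stereocentre gone.

Electronic energies in the gas phase, barriers from the reactant at its lowest located minimum; both levels on geometries from B3LYP-D3(BJ)/def2-SVP. This step's barrier is 53.5 kcal/mol at M06-2X/def2-TZVP and 54.2 kcal/mol at ωB97M-V/def2-TZVP: it moves by +0.7 kcal/mol. Among the 161 steps of its class computed alike the median move is +0.7 kcal/mol; between +0.1 kcal/mol and +1.6 kcal/mol lie eight of ten: this step lies inside that span. What to allow for on a next step of this class computed alike: 0.9 kcal/mol around the barrier at M06-2X/def2-TZVP with the class's median added, as in eight of ten or more of these steps. On this step itself 53.5 kcal/mol with the median added gives 54.2 kcal/mol, 0.0 kcal/mol from the 54.2 kcal/mol at ωB97M-V/def2-TZVP: within that allowance.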